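The reactant `[NH2:1][C:6](=O)[C@H:4]1CN1` is a primary amide whose carbonyl carbon C6 hangs on C4, a carbon of a three-membered ring that also holds a nitrogen. C6 carries the carbonyl oxygen and the amide nitrogen N1, and H1 is one of the hydrogens on N1. The products are `C1[CH2:4]N1` and `[NH:1]=[C:6]=O`. Between the two drawings C6-C4 breaks, N1-H1 breaks and C4-H1 forms, and the three-membered ring stands unchanged on both sides. The whole labelled reaction is `O=[C:6]([NH2:1])[C@H:4]1CN1>>C1N[CH2:4]1.O=[C:6]=[NH:1]`.

What would one expect from the structures alone? The forecaster reasoned that a hydrogen handed over inside a tight small ring of reacting atoms should be costly, since a transfer that would like to be linear is forced into a bent shape. It thought that the new pi bonding in the nitrogen-carbon-oxygen fragment would pay back only part of that cost at the saddle point. The forecaster argued that the small ring would give no help, since it is kept intact. A high barrier was therefore expected. The forecaster pictured H1 between N1 and C4 with the contact to nitrogen stretched but still the shorter of the two. It judged that the bond from H1 to N1 should be further along than the bond from H1 to C4.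

The energies at ωB97X-D3/def2-TZVP are enthalpies in the gas phase, each side as the set optimised it, the molecules of a side together as one complex: the energies and the saddle point come from the data set of Grambow, Pattanaik and Green, which checked that the motion of the imaginary mode fits the bonds that change and reports no path followed down from the saddle point. Ours, at B3LYP-D3(BJ)/def2-SVP on the set's geometries, are the bond orders (Wiberg, IAO basis), the IAO charges and any energy named at that level.

At the transition state the reacting atoms form a ring of four atoms, and the optimised structure has lengths of 1.31 Å for C4-H1 and 1.36 Å for N1-H1 and 1.87 Å for C6-C4 at the transition state. For scale, the amide has N1-H1 measuring 1.01 Å in the reactant and C6-C4 measuring 1.50 Å. On the carbon side of the hydrogen: the blind forecast of 1.45 Å for C4-H1 at the transition state was 0.14 Å too long, which counts as a hit. The forecast of 1.30 Å for N1-H1 was 0.06 Å too short, which counts as a hit.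

How far has each bond come? By bond order, N1-H1 stands at 62% of its change in bond order, and C4-H1 stands at 39% of its change in bond order. For the carbon-carbon bond, C6-C4 stands at 53% of its change in bond order. As to the two bonds on H1, the blind forecast that N1-H1 would be further along than C4-H1 at the transition state has the numbers leaning in its favour: the bond orders put N1-H1 ahead, though it does not lead by enough on every measure for a firm call. On the whole, the three forming and breaking bonds have made 52% of their change in bond order on average at the transition state, and the saddle point is central.

Where does the charge sit? The ring carbon shows a charge of -0.08 e on C4 in the reactant and a charge of -0.25 e on C4 at the transition state.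

Now the energies. The calculation finds a barrier above the reactant that comes to 85.4 kcal/mol. Against that number, the blind forecast of 78.0 kcal/mol for the barrier was 7.4 kcal/mol too low. Comparing the two sides yields a reaction energy of 10.2 kcal/mol. For the back reaction there is a reverse barrier of 75.2 kcal/mol above the products' complex.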